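Which groups sit on the reacting atoms of `CNC(=O)[C@@H:9]([CH3:5])[O:2][C:7](C)=[O:8]>>CNC(=O)[CH:9]=[CH2:5].C[C:7](=[O:2])[OH:8]`? C9 is a stereocentre as drawn and bears four groups: a hydrogen, the methyl carbon C5, the ester oxygen O2 and the carbonyl carbon of a methylamide group. C5 is a plain methyl carbon, and H5 is one of its three hydrogens. O2 links C9 to the acetyl carbon C7, which carries a methyl group and the carbonyl oxygen O8.

As drawn, from left to right, this step is an ester pyrolysis (syn elimination of an acid from a carboxylic or carbonic ester).

What are the molecules on each side? The left side holds one molecule, the acetate ester of the methylamide of lactic acid. The right side holds two, the methylamide of acrylic acid and acetic acid.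

Which bonds break and which form? Two bonds break: H5-C5 and C9-O2. One new bond forms, H5-O8, and it takes H5 from the methyl carbon C5 to the carbonyl oxygen of the ester group. The methylamide group stays as drawn, with its carbonyl and its nitrogen untouched.

What do the reacting atoms make at the saddle point? There H5, C5, C9, O2, C7 and O8 form a ring of six atoms, with the amide carbonyl group s-cis to the forming C5-C9 double bond.

What is new on the right side? C5-C9 rises to a double bond, which leaves C5 a methylene end and C9 bearing one hydrogen and the methylamide group. O2-C7 rises to a double bond and C7-O8 drops to a single bond: in the acid, O2 is now the carbonyl oxygen and O8 is the hydroxyl oxygen, bearing the former H5.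

Gas phase, electronic energies, barriers from the reactant at its lowest located minimum; the geometries come from B3LYP-D3(BJ)/def2-SVP.

From B3LYP/def2-SVP to B3LYP-D3(BJ)/def2-SVP this step's barrier goes from 48.4 kcal/mol to 48.2 kcal/mol: by -0.2 kcal/mol. The class's own record, 202 steps computed alike: a median move of -0.2 kcal/mol, eight of ten from -1.0 kcal/mol to +0.7 kcal/mol: this step lies inside that span. A small median move, -0.2 kcal/mol: what counts on a next step of this class computed alike is the allowance, 0.9 kcal/mol around the barrier at B3LYP/def2-SVP with the median added: it held in eight of ten or more of these steps. On this step itself 48.4 kcal/mol with the median added gives 48.2 kcal/mol, 0.0 kcal/mol from the 48.2 kcal/mol at B3LYP-D3(BJ)/def2-SVP: within that allowance; with nothing added the two barriers lie 0.2 kcal/mol apart; this step is one of the 202 steps counted.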